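`FC(F)(F)[C:2]#[N+:8][S-:7].C[N:1]=[CH2:6]`

As drawn, a trifluoromethyl group sits on C2, a methyl group sits on N1, C6 is a bare methylene end, and S7 is a terminal atom, bonded to N8 alone: `FC(F)(F)[C:2]#[N+:8][S-:7].C[N:1]=[CH2:6]>>C[N:1]1[S:7][N:8]=[C:2](C(F)(F)F)[CH2:6]1`. The step drawn here, read from left to right, is a 1,3-dipolar cycloaddition of a nitrile sulfide to an imine. This way round is one of two ways in which these two partners could add; calculation alone does not settle which way such partners take in an experiment. To name the molecules, partner A is `FC(F)(F)[C:2]#[N+:8][S-:7]`, which bears C2, S7 and N8, and partner B is `[CH2:6]=[N:1]C`, which bears N1 and C6.

Two bonds form, C2-C6 and S7-N1. The product is a five-membered ring. C6-N1 drops to a single bond. C2-N8 is drawn triple in partner A and double in the product. Partner A carries a formal positive charge on N8 and a formal negative charge on S7, and the product carries neither. The trifluoromethyl group stands on the carbon that meets the methylene end of partner B.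

Several questions are open. How long are the new bonds at the transition state, and how far has each come? Do the bond changes come in one stage or in more? What does it cost to bend each partner into shape, how high is the barrier, and where does the step end?

The optimised structure has lengths of 2.13 Å for C2-C6 and 2.70 Å for S7-N1 at the transition state. The saddle point carries a single imaginary frequency of 332i cm-1. Within that mode, C2-C6 makes up 78% of the stretching of the two forming bonds in the imaginary mode, and S7-N1 makes up 22% of the stretching of the two forming bonds in the imaginary mode. For the degree of bonding a definition is needed: the bond orders are of Wiberg's kind, in the IAO basis and the charges are IAO charges, at B3LYP-D3(BJ)/def2-SVP. The new bonds appear as C2-C6 with a bond order of 0.33 at the transition state and S7-N1 with a bond order of 0.24. The multiple bonds of the partners appear as C2-N8 with a bond order of 2.08 and C6-N1 with a bond order of 1.67. As for progress, C2-C6 stands at 34% of its change in bond order, and S7-N1 stands at 25% of its change in bond order. The two forming bonds have made 29% of their change in bond order on average, and this is an early transition state. Along the path the bonds change in one stage.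

The frontier orbitals of the two partners can pair in two ways. Which pairing has the narrower gap? The gap from the HOMO of partner A to the LUMO of partner B at B3LYP-D3(BJ)/def2-SVP, 6.7 eV, is larger than the gap from the HOMO of partner B to the LUMO of partner A at B3LYP-D3(BJ)/def2-SVP, 5.2 eV.

Now the energies. Unless the sentence names something else, read every energy as electronic energy at ωB97M-V/def2-TZVP on geometries from B3LYP-D3(BJ)/def2-SVP in the gas phase and every barrier as measured from the complex of the two partners. For this step the calculation finds a barrier of 16.9 kcal/mol in electronic energy above the complex of the two partners at ωB97M-V/def2-TZVP//B3LYP-D3(BJ)/def2-SVP in the gas phase. Bending the partners into shape has its own price. The electronic distortion energy of partner A at B3LYP-D3(BJ)/def2-SVP in the gas phase, 15.3 kcal/mol, is larger than that of partner B, 5.5 kcal/mol. Next comes an electronic interaction energy of -15.0 kcal/mol between the two distorted partners at the transition state at B3LYP-D3(BJ)/def2-SVP in the gas phase.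

Where does the step end? The path finishes with a reaction energy that comes to -44.1 kcal/mol in electronic energy between the minima at the two ends of the path at ωB97M-V/def2-TZVP//B3LYP-D3(BJ)/def2-SVP in the gas phase.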